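Which bonds change in this step, and how high is its barrier in the calculation?

Start with the drawing and with the groups on its reacting atoms: `C[N+:8]([B-:5](F)(F)[CH2:1][C:9](c1cc(F)cc(F)c1)=[CH2:6])=[CH2:7]>>C[N:8]([B:5](F)F)[CH2:7][CH2:6][C:9](c1cc(F)cc(F)c1)=[CH2:1]`. As drawn, from left to right, this step is a transfer of the allyl group from boron to the imine carbon within the adduct of an allylborane with an imine, over a ring of six, giving an aminoborane. On the left, B5 bears two fluorines, the methylene carbon C1 and N8, and it carries the formal negative charge. N8 carries the formal positive charge; it bears a methyl group and is doubly bonded to the methylene end C7. C1 is joined to C9, and C9 bears a phenyl ring with a fluorine on each meta position and a double bond to the methylene end C6. At the saddle point, C1, B5, N8, C7, C6 and C9 lie in a ring of six atoms, a boat. C6-C7 forms, and C1-B5 breaks. C9-C1 rises to a double bond, C6-C9 drops to a single bond, and N8-C7 drops to a single bond. What is new on the right is a chain in which C7 and C6 are methylene groups linking N8 to C9, while C1 is now the methylene end of the double bond on C9. B5 now has three neighbours, and both B5 and N8 are formally neutral.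

Both barriers are electronic energies in the gas phase, counted from the reactant at its lowest located minimum, on geometries from B3LYP-D3(BJ)/def2-SVP. +4.8 kcal/mol: by so much this step's barrier moves from B3LYP-D3(BJ)/def2-SVP, 12.7 kcal/mol, to ωB97M-V/def2-TZVP, 17.5 kcal/mol. Computed alike, 192 steps of its class show a median move of +3.8 kcal/mol; eight of ten of those steps lie between +2.8 kcal/mol and +4.7 kcal/mol: this step lies over the upper end of that span. What to allow for on a next step of this class computed alike: 1.0 kcal/mol around the barrier at B3LYP-D3(BJ)/def2-SVP with the class's median added, as in eight of ten or more of these steps. By themselves this step's two barriers differ by 4.8 kcal/mol; after the median is added the sum, 16.5 kcal/mol, stands 1.0 kcal/mol away, within the allowance; the allowance is the greater distance from the median to an end of the span, so a step past the end nearer the median may still lie within it. The 192 steps counted include this step.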